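Which groups sit on the reacting atoms of `C[S@@+:2]([CH2-:7])[CH2:5][CH2:1]c1ccc(Br)cc1>>C[S:2][CH3:7].Brc1ccc([CH:1]=[CH2:5])cc1`? S2 carries a formal positive charge and three carbons: a methyl group, C7 and C5. C7 is a methylene carbon with a formal negative charge. C5 is a methylene carbon joined to S2 and C1. C1 is a benzylic carbon that bears H1, a second hydrogen and a para-bromophenyl ring.

The step drawn here, read from left to right, is an alpha',beta elimination of a free sulfonium ylide over five centres, the ylide carbon taking the beta hydrogen, giving an alkene and a sulfide.

Which bonds change, and between which atoms? The H1-C1 bond breaks and the H1-C7 bond forms. The C5-S2 bond breaks in the same step, and C1-C5 rises to a double bond.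

What is new in the products? C7 now bears three hydrogens and is a methyl group on S2, which holds two methyl groups in neutral dimethyl sulfide. Both formal charges are gone. C1 and C5 form a vinyl group on the para-bromophenyl ring, with C1 bearing one hydrogen and the ring, and C5 bearing two hydrogens.

On geometries from B3LYP-D3(BJ)/def2-SVP throughout: electronic energies in the gas phase, with barriers from the reactant at its lowest located minimum. 9.3 kcal/mol at B3LYP/def2-SVP, 9.5 kcal/mol at B3LYP-D3(BJ)/def2-SVP: this step's barrier moves by +0.2 kcal/mol between the two. The median move among 62 steps of its class computed alike is +0.2 kcal/mol; between -0.9 kcal/mol and +0.8 kcal/mol fall eight of ten moves: this step lies inside that span. Little comes from the class's median move, +0.2 kcal/mol, so look to the allowance; the class's median added to the barrier at B3LYP/def2-SVP estimates the barrier at B3LYP-D3(BJ)/def2-SVP for a next step computed alike, 1.1 kcal/mol being the allowance: among the steps counted the allowance covered eight of ten or more. By themselves this step's two barriers differ by 0.2 kcal/mol; after the median is added the sum, 9.5 kcal/mol, stands 0.0 kcal/mol away, within the allowance. This step belongs to the 62 steps counted. On the same geometries the more reliable ωB97M-V/def2-TZVP gives this step a barrier of 17.1 kcal/mol.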